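Two bonds have to be made in `[CH:6]#[N+:4][CH2-:5].CC(C)C[CH:9]=[C:3](C)C>>CC(C)C[C@H:9]1[CH:6]=[N:4][CH2:5][C:3]1(C)C`: C6-C9 and C5-C3. No bond has to be broken outright, and C9-C3 drops to a single bond and C6-N4 to a double bond. In `[CH:6]#[N+:4][CH2-:5]`, N4 carries the formal positive charge and C5 the formal negative one, and C6 is the terminal carbon of the triple bond to N4. In `CC(C)C[CH:9]=[C:3](C)C`, C9 bears one hydrogen and a branched four-carbon chain, and C3 bears two methyl groups. The two new bonds close a five-membered ring of C3, C5, N4, C6 and C9 in `CC(C)C[C@H:9]1[CH:6]=[N:4][CH2:5][C:3]1(C)C`.

As drawn, from left to right, this step is a 1,3-dipolar cycloaddition of a nitrile ylide to an alkene.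

The saddle point and the minima on both sides were optimised at B3LYP-D3(BJ)/def2-SVP in gas phase. Each further level is a single point on those structures. How high is the barrier at the level of the optimisation, and how far does the number differ from level to level? Energies are given in electronic energy at B3LYP-D3(BJ)/def2-SVP in the gas phase and a barrier is counted from the separated molecules, unless something else is named.

The climb to the saddle point comes out as a barrier of 9.3 kcal/mol in electronic energy above the separated molecules at B3LYP-D3(BJ)/def2-SVP in the gas phase. For the step as a whole, the calculation has a -66.2 kcal/mol reaction energy in electronic energy between the separate, relaxed molecules of the two sides at B3LYP-D3(BJ)/def2-SVP in the gas phase.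

What does B3LYP/6-31G(d) make of the same saddle point? On those geometries the climb is a barrier of 15.9 kcal/mol in electronic energy above the separated molecules at B3LYP/6-31G(d)//B3LYP-D3(BJ)/def2-SVP in the gas phase. Across the whole step, the same geometries bring a -61.6 kcal/mol reaction energy in electronic energy between the separate, relaxed molecules of the two sides at B3LYP/6-31G(d)//B3LYP-D3(BJ)/def2-SVP in the gas phase. How large is the shift? Set against B3LYP-D3(BJ)/def2-SVP, B3LYP/6-31G(d)//B3LYP-D3(BJ)/def2-SVP raises the barrier, counted from the separated molecules, by 6.6 kcal/mol; both barriers are in electronic energy in the gas phase.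

What barrier stands at M06-2X/6-31G(d), with the same basis set and another functional? The saddle point now comes out with a barrier of 9.5 kcal/mol in electronic energy above the separated molecules at M06-2X/6-31G(d)//B3LYP-D3(BJ)/def2-SVP in the gas phase. The two ends of the step are separated by a -76.6 kcal/mol reaction energy in electronic energy between the separate, relaxed molecules of the two sides at M06-2X/6-31G(d)//B3LYP-D3(BJ)/def2-SVP in the gas phase. And the shift? Set against B3LYP-D3(BJ)/def2-SVP, M06-2X/6-31G(d)//B3LYP-D3(BJ)/def2-SVP moves the barrier, counted from the separated molecules, by 0.2 kcal/mol: the two values count as about the same; both barriers are in electronic energy in the gas phase.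

What is left is the question of ωB97X-D/def2-TZVP, with another functional and another basis set: what does it give on the same geometries? The climb here is a barrier of 13.5 kcal/mol in electronic energy above the separated molecules at ωB97X-D/def2-TZVP//B3LYP-D3(BJ)/def2-SVP in the gas phase. The whole step comes to a -71.6 kcal/mol reaction energy in electronic energy between the separate, relaxed molecules of the two sides at ωB97X-D/def2-TZVP//B3LYP-D3(BJ)/def2-SVP in the gas phase. How large is this last shift? Set against B3LYP-D3(BJ)/def2-SVP, ωB97X-D/def2-TZVP//B3LYP-D3(BJ)/def2-SVP raises the barrier, counted from the separated molecules, by 4.2 kcal/mol; both barriers are in electronic energy in the gas phase.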